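The bonds that have to be made and broken can be read from the labelled reaction: `CC(C)(c1ccc(Br)cc1)[C:3]#[CH:9].Cl[B:1](Cl)[Cl:2]>>CC(C)(c1ccc(Br)cc1)/[C:3](=[CH:9]/[B:1](Cl)Cl)[Cl:2]`. The step drawn here, read from left to right, is a haloboration of an alkyne, boron and the halogen adding to one side over four centres.

The left side holds two molecules. The first, `[CH:9]#[C:3]C(C)(C)c1ccc(Br)cc1`, is a terminal alkyne with C9 as its end carbon and C3 as its inner carbon; the substituent on C3 is a tertiary alkyl group that carries a para-bromophenyl ring. The second, `Cl[B:1](Cl)[Cl:2]`, is boron trichloride, with B1 as its boron and Cl2 as the one of its three chlorines that changes partner. The right side holds one molecule, `CC(C)(/C(Cl)=C/B(Cl)Cl)c1ccc(Br)cc1`, an alkenyl dichloroborane that is also an alkenyl chloride.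

Two bonds are new on the product side. C9-B1 forms between the end carbon and the boron, and C3-Cl2 forms between the inner carbon and the chlorine. One bond is gone: B1-Cl2 breaks. C9-C3 is drawn triple in the alkyne and double in the product. In the product, C9 carries B1 and a hydrogen, and C3 carries Cl2 and the tertiary alkyl group. The double bond is drawn with B1 and Cl2 cis to each other, which places the hydrogen on C9 cis to the alkyl group. No atom carries a formal charge on either side.

The class is one in which two molecules become one; geometries, harmonic frequencies and energies are all computed at B3LYP-D3(BJ)/def2-SVP in the gas phase; both reaction energies are differences between the separate, relaxed molecules of the two sides, product side less reactant side. In electronic energy the reaction energy is -23.7 kcal/mol, with zero-point energy -20.7 kcal/mol: this step's correction comes to +3.0 kcal/mol. The correction is a change in zero-point energy, the energy that every vibration keeps even at absolute zero: two molecules end as one, so free motion has turned into further vibrations, and the product side holds more zero-point energy. Across all classes, over 30,156 computed steps in which two molecules become one (none larger than 28 non-hydrogen atoms), the corrections centre on a median of +4.5 kcal/mol, with four in five between +3.4 kcal/mol and +5.6 kcal/mol; so the rule by the count of molecules reads, for a step of no known class: its electronic reaction energy plus 4.5 kcal/mol, with 1.1 kcal/mol as the margin. That margin comes from the classes counted, most of them cycloadditions, and holds less often outside them. Taken by itself, this class has 87 counted steps with a median correction of +2.7 kcal/mol, and +2.4 kcal/mol to +3.0 kcal/mol holds four in five; this step's own correction lies at the upper end of that range. On a further step of the class the estimate of the reaction energy with zero-point energy is its electronic reaction energy plus 2.7 kcal/mol, with a margin of 0.3 kcal/mol (how far that range reaches from its median: at least four in five of the counted steps stay within that margin); both margins are on the correction between the two kinds of energy, neither on the level's own error. This step by the count of molecules: -19.2 kcal/mol, against -20.7 kcal/mol from the calculation, a gap of 1.5 kcal/mol, outside the count's margin of 1.1 kcal/mol. By the class's rule the estimate is -23.7 kcal/mol plus 2.7 kcal/mol, or -21.0 kcal/mol: a gap of 0.3 kcal/mol to the computed -20.7 kcal/mol, inside that rule's margin of 0.3 kcal/mol; on this step the class's rule is the closer of the two.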